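`c1csc([C:7]#[N+:6][O-:9])c1.C/[CH:5]=[CH:1]/C=O`

Let us start with what sits on the reacting atoms. In one molecule, C7 carries a thiophene ring and is bonded to N6, and N6 carries O9, with a formal positive charge on N6 and a formal negative charge on O9. In the other molecule, C1 and C5 share a double bond; C1 bears the aldehyde group and C5 bears a methyl group. Here is the reaction as drawn, with the labels we will use: `c1csc([C:7]#[N+:6][O-:9])c1.C/[CH:5]=[CH:1]/C=O>>C[C@@H:5]1[O:9][N:6]=[C:7](c2cccs2)[C@H:1]1C=O`. As drawn, from left to right, this step is a 1,3-dipolar cycloaddition of a nitrile oxide to an alkene.

Reading across the arrow, we see that C7-C1 forms and O9-C5 forms. C1-C5 drops to a single bond, and C7-N6, drawn triple on the left, is drawn double on the right. The product holds a new five-membered ring of C1, C5, O9, N6 and C7.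

Our geometries come from B3LYP-D3(BJ)/def2-SVP: the saddle point and the minima on both sides were optimised there. At the saddle point, the reacting atoms form a ring of five atoms, and the carbonyl group on C1 is s-trans. Every other level we discuss is a single point on those structures.

So we have two open questions. How high is this saddle point, and how much does that number differ from level to level? What follows is electronic energy at B3LYP-D3(BJ)/def2-SVP in the gas phase, with each barrier counted from the separated molecules, wherever nothing else is named. For the climb to the saddle point, the calculation gives a 5.5 kcal/mol barrier above the separated molecules, in electronic energy at B3LYP-D3(BJ)/def2-SVP in the gas phase. For the step as a whole, we write down a -39.4 kcal/mol reaction energy between the separate, relaxed molecules of the two sides, in electronic energy at B3LYP-D3(BJ)/def2-SVP in the gas phase.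

Now we take the next level on the board. Its saddle point stands at a 13.3 kcal/mol barrier above the separated molecules, in electronic energy at M06-2X/def2-TZVP//B3LYP-D3(BJ)/def2-SVP in the gas phase. The step as a whole comes to a -42.9 kcal/mol reaction energy between the separate, relaxed molecules of the two sides, in electronic energy at M06-2X/def2-TZVP//B3LYP-D3(BJ)/def2-SVP in the gas phase. Against the level of the geometries, in electronic energy in the gas phase, the change from B3LYP-D3(BJ)/def2-SVP to M06-2X/def2-TZVP//B3LYP-D3(BJ)/def2-SVP raises the barrier, counted from the separated molecules, by 7.8 kcal/mol.

One more level remains, and we ask the same two questions of it. Here the calculation has a 10.0 kcal/mol barrier above the separated molecules, in electronic energy at ωB97M-V/def2-TZVP//B3LYP-D3(BJ)/def2-SVP in the gas phase. For the step as a whole, we find a -47.1 kcal/mol reaction energy between the separate, relaxed molecules of the two sides, in electronic energy at ωB97M-V/def2-TZVP//B3LYP-D3(BJ)/def2-SVP in the gas phase. Against the level of the geometries once more, in electronic energy in the gas phase, the change from B3LYP-D3(BJ)/def2-SVP to ωB97M-V/def2-TZVP//B3LYP-D3(BJ)/def2-SVP raises the barrier, counted from the separated molecules, by 4.5 kcal/mol.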